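`CC(C)[C@@H]([C:2]([NH:3][c:4]1ncccn1)=[O:5])c1ccc(Cl)cc1`

Beside C2 of `CC(C)[C@@H]([C:2]([NH:3][c:4]1ncccn1)=[O:5])c1ccc(Cl)cc1`, compound P, sits a carbon bearing an isopropyl group and a para-chlorophenyl ring, and N3 carries H3 and, through C4, a pyrimidine ring. That pyrimidine ring holds a ring nitrogen on each side of C4. In `[C:12](=[O:9])([C:8](c1cn(c2ccccc12)Cc1ccc(Cl)cc1)=[O:11])[NH:10][c:7]1ccno1`, compound Q, C12 is bonded to the ketone carbon C8, which leads to an indole ring whose nitrogen bears a para-chlorobenzyl group, and N10 carries H10 and, through C7, an isoxazole ring. The ring oxygen of that isoxazole is bonded to C7. In `[c:14]1(cc2c(cc1Br)C(C)(CCC2(C)C)C)[NH:18][C:13]([c:17]1ccc(C(=O)O)cc1)=[O:16]`, compound R, C13 is bonded to C17 of a benzoic acid ring, and N18 carries H18 and, through C14, a tetrahydronaphthalene ring system with methyl groups on its saturated ring. A bromine stands on the ring carbon beside C14, and the carboxylic acid group lies across the ring from C17. Each shows a rotation about the bond from carbon to nitrogen in an N-aryl amide. How do the barriers rank across these molecules? Behind the structures and energies stands OrbMol v2 (a neural network potential). The side of O5 of compound P is held by C4 before the turn and by H3 after the turn. C2-N3 of compound P is 1.39 Å before the turn, 1.45 Å in the transition structure and 1.41 Å after the turn, and a turn about N3-C4 of compound P comes with the motion. The scale is gas-phase electronic energy, from the starting form. The path crosses a saddle point 8.1 kcal/mol above the start for compound P, and counted from the start, the final form of compound P is 4.6 kcal/mol higher. A single starting conformer stands behind each barrier. The side of O9 of compound Q is held by C7 before the turn and by H10 after the turn. C12-N10 of compound Q is 1.36 Å before the turn, 1.44 Å at the saddle point and 1.37 Å after the turn, and H10···O11 of compound Q moves from 2.1 Å through 3.5 Å at the saddle to 3.9 Å. A turn about N10-C7 of compound Q comes with the motion, and a turn about C12-C8 of compound Q comes with the motion. This path surmounts a 19.3 kcal/mol barrier for compound Q, and the end of compound Q lies 3.7 kcal/mol above the start. The potential imitates ωB97M-V with def2-TZVPD. C14 and H18 of compound R trade places: C14 is on the side of O16 before the turn, H18 after the turn. C13-N18 of compound R goes from 1.37 Å before the turn to 1.44 Å at the transition state and to 1.37 Å after the turn, and the group joined through C14-N18 of compound R turns as well. The group joined through C13-C17 of compound R turns as well. The last path passes over a saddle point 14.3 kcal/mol above the start for compound R, and counted from the start, the final form of compound R is 1.6 kcal/mol higher. A single way over the top was found for each molecule, and more may exist. Together these values answer the question of ranking. The barriers rise in the order compound P, compound R, compound Q. Compound Q alone carries a ketone beside its amide carbon, and compound R alone carries a carboxylic acid and a bromine. The molecules differ in more than the groups beside the axis.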